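`C/[N+:7]([CH2-:5])=[CH:1]/[C:8](C)=O.FC(F)(F)[CH:6]=[CH2:2]`

When the group on C6 of the alkene is swapped, what happens to the barrier of this ring-forming step, and which other quantity changes along with it?

Two bonds form, C1-C6 and C5-C2, and C6-C2 and C1-N7 each drop to a single bond; nothing is drawn as breaking outright. Here is the whole step for the trifluoromethyl member: `C/[N+:7]([CH2-:5])=[CH:1]/[C:8](C)=O.FC(F)(F)[CH:6]=[CH2:2]>>C[N:7]1[CH2:5][CH2:2][C@H:6](C(F)(F)F)[C@H:1]1[C:8](C)=O`. Each new bond links one molecule to the other, so the two partners end up in a ring. The drawn product `CC(=O)[C@@H]1[C@@H](C(F)(F)F)CCN1C` holds a ring of five atoms, four carbons and one nitrogen, and the other three members build the same ring.

Let us read the two partners slowly. One of them is common to all four members: `C/[N+:7]([CH2-:5])=[CH:1]/[C:8](C)=O`. In it, C5 is a methylene end with a formal negative charge, joined to N7, which has a formal positive charge and carries a methyl group. On the other side of N7 stands C1, which carries the carbonyl carbon C8. The two carbons of this partner that take up new bonds are therefore C5 and C1.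

The other partner is an alkene, and this is the molecule that varies. In every member, C2 is a plain methylene end that bonds to C5, while C6 bonds to C1 and bears the varied group. That group stands directly on a reacting atom. In the product, its carbon is the ring neighbour of C1.

Now compare the four alkenes as drawn. In the trifluoromethyl member, `[CH2:2]=[CH:6]C(F)(F)F`, and the cyanomethyl member, `[CH2:2]=[CH:6]CC#N`, C6 is attached to a carbon. That carbon carries three fluorines in the former; in the latter it is a methylene that carries the cyano group. In the methoxy member, `[CH2:2]=[CH:6]OC`, and the methylseleno member, `[CH2:2]=[CH:6][Se]C`, C6 is attached to oxygen and selenium respectively, and each of these atoms carries a methyl group. That gives us two pairs by the atom on C6.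

Two questions are now open. How high do the four barriers stand, and do the two pairs stay together? Before any energy, we need the convention used throughout: the level is ωB97M-V/def2-TZVP//B3LYP-D3(BJ)/def2-SVP in the gas phase and the energies are given in electronic energy, unless something else is named; a barrier is counted from the separated molecules.

Here is the answer to the first question: in rising order of the barrier in electronic energy above the separated molecules at ωB97M-V/def2-TZVP//B3LYP-D3(BJ)/def2-SVP in the gas phase: the trifluoromethyl member, -0.2 kcal/mol; the methylseleno member, 2.9 kcal/mol, and the cyanomethyl member, 3.6 kcal/mol, about the same; the methoxy member, 6.5 kcal/mol. The four alkenes span a range of 6.7 kcal/mol between the lowest and the highest value of the barrier in electronic energy above the separated molecules at ωB97M-V/def2-TZVP//B3LYP-D3(BJ)/def2-SVP in the gas phase in the series.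

Now for your second question, and we will take one quantity at a time. Start with the energy of the whole step, from the separate partners to the ring. In rising order of the reaction energy in electronic energy between the separate, relaxed molecules of the two sides at ωB97M-V/def2-TZVP//B3LYP-D3(BJ)/def2-SVP in the gas phase: the trifluoromethyl member, -59.3 kcal/mol, and the cyanomethyl member, -59.2 kcal/mol, about the same; the methylseleno member, -55.3 kcal/mol, and the methoxy member, -54.4 kcal/mol, about the same.

Does the reaction energy go along with the barrier here?

Among the four members, in every pair that differs in both, the lower barrier in electronic energy above the separated molecules at ωB97M-V/def2-TZVP//B3LYP-D3(BJ)/def2-SVP in the gas phase goes with the lower reaction energy between the separate, relaxed molecules of the two sides; in two further pairs the barrier differs though the reaction energy does not.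

Let us now look at the transition state itself. For what comes next, the bond orders are of Wiberg's kind, in the IAO basis and the charges are IAO charges, at B3LYP-D3(BJ)/def2-SVP. As for its place on the path, the transition state is early in all four members.

How far have the two new bonds come in each member? Take the pair with carbon on C6: on average the two forming bonds stand at 26% of their change in bond order at the transition state of the trifluoromethyl member, and on average the two forming bonds stand at 31% of their change in bond order at the transition state of the cyanomethyl member. For the pair with oxygen and selenium on C6, on average the two forming bonds stand at 30% of their change in bond order at the transition state of the methoxy member, and on average the two forming bonds stand at 28% of their change in bond order at the transition state of the methylseleno member.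

How evenly do the two new bonds change? In rising order of the synchronicity at the transition state: the methoxy member, 0.64; the cyanomethyl member, 0.75, and the methylseleno member, 0.75, and the trifluoromethyl member, 0.75, about the same. Which of the two has come further in the methoxy member? At the transition state of the methoxy member, C1-C6 is less advanced than C5-C2.

And what is the distance between C1 and C6, the two atoms on either side of the varied group's new bond? In rising order of the length of C1-C6 at the transition state: the cyanomethyl member, 2.55 Å, and the methylseleno member, 2.55 Å, and the trifluoromethyl member, 2.55 Å, about the same; the methoxy member, 2.65 Å.

Now the charges on the four reacting carbons, one atom at a time, with the members side by side. Start with C1, the carbon that bonds to C6. In rising order of the charge on C1 at the transition state: the methoxy member, -0.22 e; the cyanomethyl member, -0.19 e, and the methylseleno member, -0.18 e, and the trifluoromethyl member, -0.18 e, about the same.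

Next is C2, the plain methylene end of the alkene. In rising order of the charge on C2 at the transition state: the methoxy member, -0.34 e; the cyanomethyl member, -0.31 e, and the methylseleno member, -0.30 e, and the trifluoromethyl member, -0.29 e, about the same.

Its partner C5 comes from the molecule that all four members share. For the pair with carbon on C6, the calculation has C5 with a charge of -0.21 e at the transition state of the trifluoromethyl member and C5 with a charge of -0.19 e at the transition state of the cyanomethyl member. For the pair with oxygen and selenium on C6, it has C5 with a charge of -0.18 e at the transition state of the methoxy member and C5 with a charge of -0.20 e at the transition state of the methylseleno member.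

That leaves C6 itself, the carbon that bears the varied group. In rising order of the charge on C6 at the transition state: the methylseleno member, -0.29 e; the trifluoromethyl member, -0.22 e; the cyanomethyl member, -0.15 e; the methoxy member, 0.06 e.

Does the charge on C6 at the transition state go along with the barrier here?

Among the four members, in four of the five pairs that differ in both, the lower barrier in electronic energy above the separated molecules at ωB97M-V/def2-TZVP//B3LYP-D3(BJ)/def2-SVP in the gas phase goes with the more negative charge on C6 at the transition state, in the other one with the more positive.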